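Notes to self on the ring closure `C/[N:9]=[C:4](N)\[C:8](O)=[CH:5]/C>>C[N:9]1[C:4](N)=[C:8](O)[CH:5]1C`. What the forecaster could see: the two drawn structures, the list of bonds that change, the level and the medium. What stayed hidden from it: every number of the calculation.

Reading the structures. The open chain `C/[CH:5]=[C:8](O)\[C:4](N)=[N:9]/C` runs N9, C4, C8, C5, with an amino group on C4, a hydroxyl group on C8 and a methyl group on each of the two end atoms. In `C[CH:5]1[C:8](O)=[C:4](N)[N:9]1C` the ends are joined, so C5-N9 forms and a ring of four atoms closes. C8-C5 drops to a single bond, C4-N9 drops to a single bond, and C4-C8 rises to a double bond. The reacting atoms at the transition state make up that same ring of four.

The forecast. The forecaster reasoned that this is a four-electron electrocyclic closure in which the two ends would twist in the same sense. It reasoned that the open chain would keep its conjugation while the small ring would pay for its tight angles, so the step should cost energy overall. The forecaster thought that the amino and hydroxyl groups would stabilize both sides alike, so their effect on the barrier should be small. The methyl groups were expected to add a little to the barrier as the ends approach. The forecaster argued that nitrogen as an end atom should take a little off the cost compared with carbon. From the expected energy cost, the forecaster inferred that the transition state should look like the product, with the new bond well along and its length guessed accordingly.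

The calculation. On the shape of the path, the path runs in one stage, and the saddle point has a single imaginary frequency of 606i cm-1. The geometry there shows a C5-N9 distance of 2.14 Å at the transition state, to be set beside a C5-N9 distance of 1.51 Å at the product end of the path. For the electronic side, the charges are IAO charges and the bond orders are of Wiberg's kind, in the IAO basis, at B3LYP-D3(BJ)/def2-SVP. The calculation gives a C5-N9 bond order of 0.53 at the transition state, and C5-N9 has covered 55% of the way to its product bond order. The other three ring bonds show a C8-C5 bond order of 1.26, a C4-C8 bond order of 1.41 and a C4-N9 bond order of 1.22. For the charges on the end atoms, the calculation gives C5 with a charge of -0.21 e at the reactant end of the path and N9 with a charge of -0.35 e. At the saddle point it gives C5 with a charge of -0.08 e at the transition state and N9 with a charge of -0.34 e.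

Now the energies, with the convention noted once: what follows is electronic energy at ωB97M-V/def2-TZVP on geometries from B3LYP-D3(BJ)/def2-SVP in the gas phase wherever nothing else is named, with each barrier counted from the minimum at the reactant end of the path. The calculation gives a reaction energy of 22.6 kcal/mol in electronic energy between the minima at the two ends of the path at ωB97M-V/def2-TZVP//B3LYP-D3(BJ)/def2-SVP in the gas phase. For the climb, on this one geometry the barrier in electronic energy above the minimum at the reactant end of the path in the gas phase comes to 62.6 kcal/mol at B3LYP-D3(BJ)/def2-SVP, 67.2 kcal/mol at M06-2X/def2-TZVP and 64.9 kcal/mol at ωB97M-V/def2-TZVP.

Verdicts, item by item. On the height: the blind forecast of 38.0 kcal/mol for the barrier in electronic energy above the minimum at the reactant end of the path at ωB97M-V/def2-TZVP//B3LYP-D3(BJ)/def2-SVP in the gas phase came out 26.9 kcal/mol too low. On where the saddle point lies along the path: the blind forecast that the transition state would be late does not hold: the transition state is central. On the new bond: the blind forecast of 2.05 Å for C5-N9 at the transition state came out 0.09 Å too short, which counts as a hit.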